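`C/[C:2]([CH-:5][N+:6]#[C:9]C1OCCO1)=[N:7]\C1CC1`

One group changes between these two reactants, and you find it on C9: a 1,3-dioxolan-2-yl group in `C/[C:2]([CH-:5][N+:6]#[C:9]C1OCCO1)=[N:7]\C1CC1`, a propyl group in `CCC[C:9]#[N+:6][CH-:5]/[C:2](C)=[N:7]/C1CC1`. Everything else is identical, from the methyl group on C2 to the cyclopropyl group on N7. What happens to such a molecule? Read the step as drawn for the 1,3-dioxolan-2-yl member: `C/[C:2]([CH-:5][N+:6]#[C:9]C1OCCO1)=[N:7]\C1CC1>>C[c:2]1[cH:5][n:6][c:9](C2OCCO2)[n:7]1C1CC1`. C9-N7 forms, and that one new bond closes the ring. The propyl member closes its ring through the same bond and arrives at `CCC[c:9]1[n:6][cH:5][c:2](C)[n:7]1C1CC1`. Now, where does the change sit relative to the reacting atoms? The varied group stands directly on C9, an atom that gains a bond. That leaves you with some open questions. What does the swap do to the barrier? What happens at the transition state, to the new bond and to the charges on the two atoms it joins? And where does the step end?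

Start with the barrier. Unless the sentence names something else, read every energy as electronic energy at ωB97M-V/def2-TZVP on geometries from B3LYP-D3(BJ)/def2-SVP in the gas phase and every barrier as measured from the reactant at its lowest located minimum. Going from the 1,3-dioxolan-2-yl member to the propyl member lowers the barrier in electronic energy above the reactant at its lowest located minimum at ωB97M-V/def2-TZVP//B3LYP-D3(BJ)/def2-SVP in the gas phase by 3.5 kcal/mol, from 4.7 kcal/mol to 1.2 kcal/mol.

Now look at each transition state in turn. By bond order is meant the Wiberg bond order in the IAO basis, by charge the IAO charge, at B3LYP-D3(BJ)/def2-SVP. Which bond do you ask about? C9-N7 is the one, as its C9 end carries the varied group. How long is it in the two optimised structures? C9-N7 at the transition state of the 1,3-dioxolan-2-yl member, 2.57 Å, and that bond at the transition state of the propyl member, 2.58 Å, are about the same. Where does that place the saddle point on each path? The transition state is early in both members. Next, take the atom that carries the group. The charge on C9 at the transition state of the propyl member, 0.07 e, is more positive than that at the transition state of the 1,3-dioxolan-2-yl member, 0.01 e. And what do you find at the other end of the new bond? The charge on N7 at the transition state of the propyl member, -0.33 e, is more negative than that at the transition state of the 1,3-dioxolan-2-yl member, -0.30 e.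

Where does each step finish? The reaction energy in electronic energy between the reactant and the product, each at its lowest located minimum at ωB97M-V/def2-TZVP//B3LYP-D3(BJ)/def2-SVP in the gas phase for the 1,3-dioxolan-2-yl member, -65.3 kcal/mol, and that for the propyl member, -64.4 kcal/mol, are about the same. Finally, set the comparison of barriers you heard earlier beside this one: the barrier in electronic energy above the reactant at its lowest located minimum at B3LYP-D3(BJ)/def2-SVP in the gas phase for the 1,3-dioxolan-2-yl member, 4.4 kcal/mol, is higher than that for the propyl member, 2.4 kcal/mol.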